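Which groups sit at the reacting atoms in `CC[C:6]#[N+:7][S-:8].CS[CH:4]=[CH2:2]>>CC[C:6]1=[N:7][S:8][CH2:2][C@@H:4]1SC`? An ethyl group stands on C6, and a methylthio group stands on C4.

As drawn, from left to right, this step is a 1,3-dipolar cycloaddition of a nitrile sulfide to an alkene.

What does each molecule bring? The nitrile sulfide is a chain of C6, N7 and S8, with a triple bond between C6 and N7, a formal positive charge on N7 and a formal negative charge on S8. The alkene has C4 doubly bonded to C2, a methylene end.

Which bonds change? C6-C4 forms and S8-C2 forms. C6-N7 drops to a double bond, and C4-C2 drops to a single bond.

What comes out? The product `CC[C:6]1=[N:7][S:8][CH2:2][C@@H:4]1SC` is a five-membered ring of C6, N7, S8, C2 and C4, with no formal charges. C4 is a stereocentre, drawn in one configuration.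

Every barrier here is an electronic energy at B3LYP-D3(BJ)/def2-SVP; the structures are the gas-phase ones throughout, and a solvent model is laid on them in single-point calculations; as its zero a barrier has the separated molecules.

For this step the calculation gives a barrier of 5.1 kcal/mol in the gas phase and of 9.4 kcal/mol in a conductor-like polarizable continuum model of acetonitrile; the shift with the change of medium is +4.3 kcal/mol.

In the class as counted, 570 steps, the same change of medium shifts the barrier by +2.6 kcal/mol in the median, and by +1.7 kcal/mol to +4.4 kcal/mol in eight of ten; this step is one of the counted; it lies within that span.

Where a further step of this class comes in, add 2.6 kcal/mol to its barrier in the gas phase to estimate the one in the conductor-like model of acetonitrile, plus or minus 1.8 kcal/mol, the span's greatest distance from the median; the margin tells how well the one medium's barrier can stand in for the other's, nothing on the continuum model's accuracy; more than half of the median shift is margin here (1.8 kcal/mol of 2.6 kcal/mol): the direction carries to a further step, the size much less so.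

With this step's own numbers the rule reads 5.1 kcal/mol plus 2.6 kcal/mol, or 7.7 kcal/mol; computed in the conductor-like model of acetonitrile, the barrier is 9.4 kcal/mol, a distance of 1.7 kcal/mol, inside the margin; the barrier in the gas phase, left as it is, lies 4.3 kcal/mol from the value computed in the conductor-like model of acetonitrile.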